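`c1([c:2]([Cl:4])cc2nc(n(C)c2c1)SCCn1ccnc1)C(OC)=O.n1ccc[n-:3]1`

The bonds at issue are C2-N3 and C2-Cl4, labelled in the reaction as drawn: `c1([c:2]([Cl:4])cc2nc(n(C)c2c1)SCCn1ccnc1)C(OC)=O.n1ccc[n-:3]1>>[n:3]1(-[c:2]2c(cc3c(c2)nc(SCCn2ccnc2)n3C)C(OC)=O)cccn1.[Cl-:4]`. C2-N3 forms and C2-Cl4 breaks. The step is an attack of an anionic nucleophile on a halogen-bearing aromatic carbon.

What do the structures place around these atoms? The substrate is a fused bicycle: a six-membered carbon ring is joined to a five-membered ring with two nitrogens, one of them methylated. The carbon between those nitrogens bears a sulfur atom, and a two-carbon chain links that sulfur to a second five-membered ring with two nitrogens. C2 lies in the six-membered ring and bears Cl4. One ring neighbour of C2 carries the ester group, and the other carries hydrogen. In the pyrazolide, N3 bears the formal negative charge and has a second ring nitrogen beside it. In the products, N3 is bonded to C2 and Cl4 is a chloride anion.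

Three questions are open for this one step. What separates the reacting atoms at the saddle point, how far has each bond changed there, and what does the step cost?

On the geometry, the calculation has lengths of 1.97 Å for C2-N3 and 1.80 Å for C2-Cl4 at the saddle. For comparison, the optimised structures on either side have C2-Cl4 of length 1.75 Å at the path's start and C2-N3 at 1.42 Å at the product end.

Bond orders give a second measure, and here GFN2-xTB gave the Wiberg bond orders and the charges. The saddle point carries a C2-N3 bond order of 0.40 in the transition structure and a C2-Cl4 bond order of 0.91.

Which partner supplies electrons? The pyrazolide has given up charge at the saddle point, and the substrate has taken up charge at the transition state.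

How high is the climb? For the energies, counting starts at the partners' complex, in gas-phase electronic energy, except where stated. The neural network potential OrbMol v2 yielded both energies and geometries. The calculation finds a 28.9 kcal/mol barrier. The path began from a single initial conformer.

And where does the step arrive? The step as drawn carries a -30.2 kcal/mol reaction energy, between the minima at either end, with the products together as one complex. The potential approximates ωB97M-V in def2-TZVPD. The energy of the saddle point was lowered by three tenths of a kcal/mol, a shift fitted to DFT on related steps.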